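In the azimine `C/[N:3]=[N+:8](\C)[N-:6]C(=O)C(F)(F)F`, a methyl group sits on the terminal N3, a trifluoroacetyl group on the terminal N6, and a further methyl group on the middle nitrogen, N8. In the alkyne `CS[C:9]#[C:7]C`, a methylthio group sits on C9 and a methyl group on C7. The product side holds one molecule, the ring `CS[C:9]1=[C:7](C)[N:6](C(=O)C(F)(F)F)[N:8](C)[N:3]1C`. The step drawn here, read from left to right, is a 1,3-dipolar cycloaddition of an azimine to an alkyne.

The azimine is drawn with a formal positive charge on N8 and a formal negative charge on N6, with N3 and N8 joined by a double bond, and the alkyne has C9 and C7 joined by a triple bond. Two bonds are new on the product side, each joining an end of the azimine to a carbon of the alkyne: N3-C9 forms and N6-C7 forms. The pairing puts the methylthio carbon C9 on the methyl-bearing N3, and the methyl-bearing C7 on N6, the nitrogen with the trifluoroacetyl group. No bond breaks outright in the drawing. N3-N8 drops to a single bond, and C9-C7 drops to a double bond. The product is drawn with no formal charge on any atom, N8 included, and each of its three nitrogens has three single bonds. Its ring has five atoms, three nitrogens and two carbons, in the sequence N3, N8, N6, C7, C9.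

Everything here is at B3LYP-D3(BJ)/def2-SVP in the gas phase, the geometries and harmonic frequencies too; in this class two molecules become one; for both reaction energies the reactant side's energy is taken off the product side's: a difference between the separate, relaxed molecules of the two sides; each species counts as an ideal gas at 1 atm, 298.15 K. In electronic energy the reaction energy is -67.3 kcal/mol, in free energy -47.5 kcal/mol: this step's correction comes to +19.8 kcal/mol. By itself the entropy term is +17.0 kcal/mol: of two molecules' translation and rotation only one molecule's is left in the product; beside the entropy term stands +2.8 kcal/mol of zero-point energy and thermal enthalpy. Across all classes, over 22,021 computed steps in which two molecules become one (none larger than 28 non-hydrogen atoms), the median correction is +18.1 kcal/mol, four in five from +16.1 kcal/mol to +19.7 kcal/mol; where no class is known, add 18.1 kcal/mol to the electronic reaction energy and keep a margin of 2.0 kcal/mol. That count is mostly of cycloadditions, though, and a whole class of any kind can lie outside its margin, often at about 15 kcal/mol. +17.3 kcal/mol is the median correction of 413 counted steps of this one class; four in five of them lie from +15.5 kcal/mol to +18.9 kcal/mol; this step's own correction lies over that range. With the class known, add 17.3 kcal/mol to a further step's electronic reaction energy to get the one in free energy, with a margin of 1.8 kcal/mol, as far as that range reaches from the median; such a margin covers the correction alone and says nothing of how accurate either reaction energy is. Worked on this step, the rule by the count of molecules gives -49.2 kcal/mol; computed: -47.5 kcal/mol; 1.7 kcal/mol apart, inside the count's margin of 2.0 kcal/mol. The class's rule, worked likewise: -67.3 kcal/mol plus 17.3 kcal/mol gives -50.0 kcal/mol, 2.5 kcal/mol from the computed -47.5 kcal/mol, outside the class's margin of 1.8 kcal/mol; the nearer estimate is the coarser one. On the same geometries the more reliable ωB97M-V/def2-TZVP gives this step an electronic reaction energy of -64.3 kcal/mol.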